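What takes place in the step `C[N-:3][N+:4]#[C:7]C(F)(F)F.C=[C:5]=[CH2:2]>>C=[C:5]1[N:3](C)[N:4]=[C:7](C(F)(F)F)[CH2:2]1`, and what barrier does it carry?

In `C[N-:3][N+:4]#[C:7]C(F)(F)F` a methyl group sits on N3 and a trifluoromethyl group sits on C7. N4 stands between these two atoms, so the reacting chain runs N3, N4, C7. N3 carries a formal negative charge and N4 a formal positive charge; a single bond joins N3 to N4, and a triple bond joins N4 to C7. The other molecule, `C=[C:5]=[CH2:2]`, is a chain of three carbons whose two double bonds meet at the central carbon, C5. C2 is one end of that chain, a methylene carbon bearing two hydrogens. The far end is a second methylene, which carries no label, and C5 bears no hydrogen.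

As drawn, from left to right, this step is a 1,3-dipolar cycloaddition of a nitrile imine to an alkene.

Two bonds form: C7-C2 joins the carbon bearing the trifluoromethyl group to the methylene end, and N3-C5 joins the methylated nitrogen to the central carbon. C7-N4 drops to a double bond. C2-C5 drops to a single bond. No hydrogen moves, and the double bond from C5 to the unlabelled methylene stands in the product as it stands in the reactant. The product, `C=[C:5]1[CH2:2][C:7](C(F)(F)F)=[N:4][N:3]1C`, is neutral as drawn, and what is new in it is a five-membered ring of N3, N4, C7, C2 and C5. In that ring N3 keeps its methyl group, C7 keeps its trifluoromethyl group, C2 is a ring methylene, and C5 carries the methylene outside the ring.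

Both barriers are electronic energies in the gas phase, counted from the separated molecules, on geometries from B3LYP-D3(BJ)/def2-SVP. 4.9 kcal/mol at B3LYP-D3(BJ)/def2-SVP, 8.2 kcal/mol at B3LYP-D3(BJ)/def2-TZVP: this step's barrier moves by +3.3 kcal/mol between the two. Eight of ten of the 173 steps of its class computed alike show a move between +2.1 kcal/mol and +3.9 kcal/mol, with a median of +2.6 kcal/mol: this step lies inside that span. In eight of ten or more of these steps the class's median, added to the barrier at B3LYP-D3(BJ)/def2-SVP, gave the barrier at B3LYP-D3(BJ)/def2-TZVP to within 1.3 kcal/mol: on a next step of the class computed alike allow for that much. On this step itself 4.9 kcal/mol with the median added gives 7.5 kcal/mol, 0.7 kcal/mol from the 8.2 kcal/mol at B3LYP-D3(BJ)/def2-TZVP: within that allowance; taken as it is, the barrier at B3LYP-D3(BJ)/def2-SVP misses that at B3LYP-D3(BJ)/def2-TZVP by 3.3 kcal/mol; this step is one of the 173 steps counted.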